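`[CH2:8]=[CH2:3].C[O:5]/[CH:2]=[CH:1]/CO`

Four bonds carry this reaction. C8-H1 forms and C3-O5 forms, while H1-C1 breaks and O5-C2 breaks. The partners are ethylene, `[CH2:8]=[CH2:3]`, and an enol ether, `C[O:5]/[CH:2]=[CH:1]/CO`. In the enol ether the methoxy oxygen O5 sits on C2, and the neighbouring alkene carbon C1 holds H1 and the hydroxymethyl group. The products are the alkyne `OC[C:1]#[CH:2]` and the ether `C[O:5][CH2:3][CH3:8]`. Read off the drawings, ethylene takes up the hydrogen at one end and the methoxy group at the other, and what remains of the enol ether is a triple bond between C1 and C2. The C3-C8 bond drops to a single bond. The reacting atoms C1, C2, O5, C3, C8 and H1 form a ring of six atoms at the transition state.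

That leaves several things open. Where on the way from reactants to products does the transition state lie? Do the four bonds change together or one after the other? And how high is the climb?

Two conventions are needed for what comes next. Throughout, by bond order is meant the Wiberg bond order in the IAO basis. For the energies, the level is B3LYP-D3(BJ)/def2-SVP in the gas phase and the energies are given in electronic energy, unless something else is named; a barrier is counted from the complex of the two partners.

The place to look is the top of the path, and there the thing to check is how the hydrogen H1 stands between its two carbons and how O5 stands between C2 and C3. The calculation finds that at 31% of the stretch of the path in which the bonds change the electronic energy at B3LYP-D3(BJ)/def2-SVP in the gas phase is 80.8 kcal/mol above the complex of the two partners, with C8-H1 at 1.24 Å (bond order 0.61), C3-O5 at 1.80 Å (0.53), H1-C1 at 1.65 Å (0.28), O5-C2 at 1.45 Å (0.87). This point is the saddle point itself: the transition state comes at 31% of the stretch of the path in which the bonds change.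

What does that say about the sequence? For the hydrogen transfer, along the path H1-C1 and C8-H1 change together. For the new bond at oxygen, along the path H1-C1 and C3-O5 change together. The remaining bond is the old link of the methoxy group to the alkene, and along the path O5-C2 lags behind H1-C1. Its midpoint can be located as well: O5-C2 is half changed at 62% of the stretch of the path in which the bonds change.

The thing to follow beyond the saddle point is therefore the departure of O5 from C2, with the ether already recognisable in the other three bonds. Near the product end of the stretch, at 99% of the stretch of the path in which the bonds change the electronic energy at B3LYP-D3(BJ)/def2-SVP in the gas phase is 53.0 kcal/mol above the complex of the two partners, with C8-H1 at 1.10 Å (bond order 0.94), C3-O5 at 1.43 Å (0.94), H1-C1 at 2.39 Å (0.01), O5-C2 at 2.02 Å (0.19).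

How high is the climb, then? On the path's own energy scale the step has a barrier of 80.8 kcal/mol in electronic energy above the complex of the two partners at B3LYP-D3(BJ)/def2-SVP in the gas phase. Energies recomputed on the same geometries yield a barrier of 84.0 kcal/mol in electronic energy above the complex of the two partners at ωB97M-V/def2-TZVP//B3LYP-D3(BJ)/def2-SVP in the gas phase.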